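Which bonds change in `CCC(=O)[C:7](=[CH2:9])[CH2:5][O:8][S@@:6](C)=O>>CCC(=O)[C:7]([CH2:9][S:6](C)(=O)=[O:8])=[CH2:5]`, and what barrier does the calculation give for that step?

C9-S6 has to be made and C5-O8 has to be broken. The step drawn here, read from left to right, is a [2,3] rearrangement of an allyl sulfinate to an allyl sulfone. The reactant is an open-chain ketone: an ethyl group stands on one side of its carbonyl carbon and C7 on the other. C7 is an alkene carbon, doubly bonded to the terminal methylene carbon C9 and singly bonded to C5. C5 is a methylene carbon bearing O8, and O8 links it to S6. S6 carries a methyl group and a doubly bonded oxygen besides O8, and it is drawn as a stereocentre. At the saddle point the reacting atoms C5, C7, C9, S6 and O8 form a ring of five atoms. In the product, C9 is a methylene carbon bonded to S6, and S6 bears the methyl group, O8 and the other oxygen as a sulfone. O8-S6 rises to a double bond, C7-C5 rises to a double bond, and C9-C7 drops to a single bond, with C5 now the terminal methylene carbon.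

Electronic energies in the gas phase, barriers from the reactant at its lowest located minimum; both levels on geometries from B3LYP-D3(BJ)/def2-SVP. At B3LYP/def2-SVP this step's barrier is 35.2 kcal/mol, at B3LYP-D3(BJ)/def2-SVP 34.1 kcal/mol: a move by -1.1 kcal/mol. Eight of ten of the 98 steps of its class computed alike show a move between -2.2 kcal/mol and +0.3 kcal/mol, with a median of -1.2 kcal/mol: this step lies inside that span. The class's median move, -1.2 kcal/mol, is smaller than the allowance, so it is the allowance that counts; take what B3LYP/def2-SVP gives for the barrier of a next step computed alike, add the class's median, and the result estimates the B3LYP-D3(BJ)/def2-SVP barrier within an allowance of 1.5 kcal/mol: eight of ten or more of the counted steps lay inside. Left as they are, this step's two barriers are 1.1 kcal/mol apart; the sum with the median is 34.0 kcal/mol, 0.1 kcal/mol the distance left: within the allowance. This step is one of the 98 steps counted.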